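Start with what sits on the reacting atoms. In `CC(=O)[N-:9][N+:7](C)=[CH2:1]` the acetyl group hangs on N9, a methyl group sits on N7, and C1 is a bare methylene end. In `N#Cc1cccc([C:5]#[CH:8])c1` the alkyne is terminal: C8 carries one hydrogen, while C5 carries the aryl ring, and that ring has a cyano group meta to the alkyne.

On paper the step reads `CC(=O)[N-:9][N+:7](C)=[CH2:1].N#Cc1cccc([C:5]#[CH:8])c1>>CC(=O)[N:9]1[N:7](C)[CH2:1][C:5](c2cccc(C#N)c2)=[CH:8]1`. As drawn, from left to right, this step is a 1,3-dipolar cycloaddition of an azomethine imine to an alkyne. C1-C5 and N9-C8 are the two new bonds, and C1-N7 drops to a single bond. The product has a five-membered ring.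

What should such a step cost? The forecaster reasoned that the acetyl group would spread the negative charge on N9 and make the dipole a sluggish partner. The forecaster expected the stiff linear alkyne to need bending on its way in. For the overall energy change, the forecaster reasoned that losing an alkyne pi bond and making two strong new bonds should send the step clearly downhill. The forecaster expected extra gain from a ring double bond conjugated with the aryl group.

Now for numbers: the level is ωB97M-V/def2-TZVP//B3LYP-D3(BJ)/def2-SVP in the gas phase, the energies are given in electronic energy and a barrier is counted from the separated molecules, unless something else is named. The step has to clear a barrier of 12.5 kcal/mol above the separated molecules, in electronic energy at ωB97M-V/def2-TZVP//B3LYP-D3(BJ)/def2-SVP in the gas phase. The blind forecast of 14.0 kcal/mol for the barrier in electronic energy above the separated molecules at ωB97M-V/def2-TZVP//B3LYP-D3(BJ)/def2-SVP in the gas phase lies 1.5 kcal/mol over the calculated value and counts as a hit.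

The same saddle point can be quoted in other kinds of energy. Next comes a barrier of 13.2 kcal/mol above the separated molecules, in electronic energy with zero-point energy at ωB97M-V/def2-TZVP//B3LYP-D3(BJ)/def2-SVP in the gas phase. Enthalpy brings a barrier of 13.0 kcal/mol above the separated molecules, in enthalpy at ωB97M-V/def2-TZVP//B3LYP-D3(BJ)/def2-SVP in the gas phase. Free energy brings a barrier of 25.6 kcal/mol above the separated molecules, in free energy (harmonic, 1 atm) at ωB97M-V/def2-TZVP//B3LYP-D3(BJ)/def2-SVP in the gas phase. Treating the low modes after Grimme brings a barrier of 26.9 kcal/mol above the separated molecules, in free energy (low modes after Grimme, 1 atm) at ωB97M-V/def2-TZVP//B3LYP-D3(BJ)/def2-SVP in the gas phase.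

A standard state for dissolved molecules means that each species is held at unit molar concentration. On that footing the harmonic treatment brings a barrier of 23.8 kcal/mol above the separated molecules, in free energy (harmonic, 1 M) at ωB97M-V/def2-TZVP//B3LYP-D3(BJ)/def2-SVP in the gas phase. With the low modes after Grimme, the figure to quote is a barrier of 25.0 kcal/mol above the separated molecules, in free energy (low modes after Grimme, 1 M) at ωB97M-V/def2-TZVP//B3LYP-D3(BJ)/def2-SVP in the gas phase.

Then there is the question of where the count starts. Counted the other way, the step has to clear a barrier of 12.7 kcal/mol above the complex of the two partners, in electronic energy at ωB97M-V/def2-TZVP//B3LYP-D3(BJ)/def2-SVP in the gas phase. Free energy with the Grimme treatment of low modes brings a barrier of 15.1 kcal/mol above the complex of the two partners, in free energy (low modes after Grimme, 1 M) at ωB97M-V/def2-TZVP//B3LYP-D3(BJ)/def2-SVP in the gas phase. Counted from the complex of the two partners the barrier in electronic energy at B3LYP-D3(BJ)/def2-SVP in the gas phase is 1.8 kcal/mol higher than counted from the separated molecules. Keep basis-set superposition in mind: with a double-zeta basis, partners that sit close use each other's basis functions, so the complex and the saddle point both come out a few kcal/mol too low relative to the separated molecules.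

Last comes where the step leads. The step has a -61.4 kcal/mol reaction energy between the minima at the two ends of the path, in electronic energy at ωB97M-V/def2-TZVP//B3LYP-D3(BJ)/def2-SVP in the gas phase. It has a -64.7 kcal/mol reaction energy between the separate, relaxed molecules of the two sides, in electronic energy at ωB97M-V/def2-TZVP//B3LYP-D3(BJ)/def2-SVP in the gas phase. It also shows a -62.4 kcal/mol reaction energy between the minima at the two ends of the path, in electronic energy at B3LYP-D3(BJ)/def2-SVP in the gas phase. On the reaction energy, the blind forecast of -52.0 kcal/mol for the reaction energy in electronic energy between the separate, relaxed molecules of the two sides at ωB97M-V/def2-TZVP//B3LYP-D3(BJ)/def2-SVP in the gas phase lies 12.7 kcal/mol over the calculated value.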